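How high is the barrier for `C1CC([CH2:6][N+:1]#[C-:2])C1>>C1CC([CH2:6][C:2]#[N:1])C1`, and what has to happen to the atoms along the way?

C6-C2 has to form and C6-N1 has to break; those are the two bonds that change, and a patient look at the drawing tells you the rest of what this step is. Take the left side slowly. The reactant is `C1CC([CH2:6][N+:1]#[C-:2])C1`. C6 is a methylene carbon: it carries two hydrogens and is bonded to one carbon of a four-membered ring and to N1. N1 is bonded to C6 and, by a triple bond, to C2, and C2 stands at the end of the chain, bonded to nothing else. The drawing puts a formal plus on N1 and a formal minus on C2.

Now the right side, `C1CC([CH2:6][C:2]#[N:1])C1`. C6 keeps its two hydrogens and its ring carbon, but its remaining bond now runs to C2. N1 stands at the end of the chain, triply bonded to C2 and bonded to nothing else. Both formal charges are gone. The isocyanide group on C6 has become a cyano group, the same two atoms turned end for end.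

Now count what stays. Every atom on the left reappears on the right: six carbons, one nitrogen, nine hydrogens. One molecule goes in and one comes out, so no partner takes part. The four-membered ring is drawn identically on both sides, and so are its hydrogens. The link between the nitrogen and the carbon of the group is a triple bond on both sides. As drawn, then, the whole change is one carbon, C6, exchanging one neighbour for another: it leaves N1 and takes up C2, the atom joined to N1 in the same group. What it costs to get from one structure to the other is a question for the calculation.

Energies are electronic, at B3LYP-D3(BJ)/def2-SVP; the barrier is counted from the minimum at the reactant end of the path; each number in a solvent rests on single points at the gas-phase geometries and is set against the gas phase; 0.5 kcal/mol or less counts as about the same. The calculation finds a barrier of 42.8 kcal/mol in the gas phase for this shift. With the conductor-like model, acetonitrile raises the barrier by 0.3 kcal/mol; toluene raises it by 0.1 kcal/mol: both count as about the same as in the gas phase. With SMD, acetonitrile lowers the barrier by 0.3 kcal/mol; toluene lowers it by 0.1 kcal/mol: both count as about the same as in the gas phase. Between the conductor-like model and SMD the barrier differs most for acetonitrile: by 0.6 kcal/mol, SMD's being the lower. The charges are IAO charges. As drawn, N1 is the nitrogen of the isocyanide group, C2 is that group's end carbon and C6 is the methylene carbon; C6-N1 breaks and C6-C2 forms. At the transition state the labelled atoms bear about as much charge, signs aside, as at the reactant end of the path. Of every 100 steps computed alike whose labelled atoms bear about as much charge, signs aside, at the transition state, acetonitrile in the conductor-like model lowers the barrier in 51, leaves it about the same in 33 and raises it in 16: this step is one of the 33 with about the same barrier; in SMD acetonitrile leaves this step's barrier about the same.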